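Start with what hangs on the chain as drawn: `COC(=O)C[C:6](=[CH2:3])[N-:2][N+:9]#[C:7]C>>COC(=O)C[C:6]1=[N:2][N:9]=[C:7](C)[CH2:3]1`. In the starting material, C7 carries a methyl group and is triple-bonded to N9. N9 bears the formal positive charge and is joined to N2, which bears the formal negative charge. N2 sits on C6, the inner carbon of a carbon-carbon double bond, and the outer end of that double bond, C3, is a methylene end with two hydrogens. The other group on C6 is a methylene linked to a methyl ester, and this methylene stands between C6 and the ester group. The molecule is one open chain with two carbon ends, C7 at the end of the charged unit and C3 at the end of the alkene. C7-C3 forms and closes the chain on itself. In the same step, C6-C3 drops to a single bond, N2-C6 rises to a double bond and C7-N9 drops to a double bond. The product is a neutral five-membered ring with two adjacent nitrogens and two carbon-nitrogen double bonds. The numbers of 36 reactions of our own computing, each, as drawn, a 1,5-electrocyclisation of an N-vinyl nitrile imine, stand together on a card (a summary in numbers, counted over reactions of one class) of this reaction's class; without exception they start from an N-vinyl nitrile imine with methyl on the nitrile carbon and a group on the vinyl carbon that bears nitrogen. The setting: electronic energy, ωB97M-V/def2-TZVP//B3LYP-D3(BJ)/def2-SVP, the gas phase; a barrier is measured from the minimum at the reactant end of the path. Eight of ten barriers of the card lie between 12.4 kcal/mol and 15.4 kcal/mol; the median is 14.4 kcal/mol. How far the median of the others carries as an estimate, the members show: left out in turn and given it, they are missed by 0.9 kcal/mol on the mean; for 86% of them it lies within two kcal/mol. For this reaction the estimate, the median of the other members, is 14.4 kcal/mol. The calculation on this reaction itself puts the barrier at 14.3 kcal/mol. Of the card's barriers eight in ten fill a range, and this one lies inside it. By 0.1 kcal/mol the estimate is too high: a miss smaller than the card's mean error, 0.9 kcal/mol. At the saddle point, for C7-C3 eight of ten of the card's reactions have 2.40 Å to 2.48 Å, the card estimates 2.42 Å, and the calculation gives 2.41 Å.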